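What could be seen before any calculation, and what could not? The forecaster saw the drawn structures: the azide `O=[C:1]([N:9]=[N+:6]=[N-:3])[c:4]1cc(F)cc(F)c1` on one side, `[N:3]#[N:6]` and `O=[C:1]=[N:9][c:4]1cc(F)cc(F)c1` on the other. It was also given the changing bonds. C4-N9 forms, C4-C1 breaks, N9-N6 breaks. It saw no length, no energy and no bond order.

From the structures the forecaster pictured a shift of the ring carbon from the carbonyl carbon to the neighbouring nitrogen while the dinitrogen unit departs. The forecaster reasoned that the two fluorine atoms on the ring would pull density away from the migrating carbon, so that the ring should migrate less readily than an unsubstituted one. The barrier should then sit somewhat above that of the parent compound, in the forecaster's view. For the geometry it expected the old bond of the migrating carbon to be stretched yet still largely in place, and it expected the new bond to nitrogen to be only forming. The forecaster judged that bond making and bond breaking would each stand near the middle of their course, so the transition state as a whole should be central.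

What has to be known at the outset is whether the saddle point is a proper one and what moves in it. The optimised structure has a single imaginary frequency of 569i cm-1. As to the motion in that mode, of the stretching of the three forming and breaking bonds in the imaginary mode, N9-N6 makes up 69%.

How long is the new bond at that point? The geometry shows C4-N9 at 2.11 Å at the transition state, against C4-N9 at 1.39 Å at the product end of the path. The blind forecast of 2.00 Å for C4-N9 at the transition state is 0.11 Å shorter than the calculated value and counts as a hit.

And the bond that the ring carbon gives up? It begins as C4-C1 at 1.49 Å at the reactant end of the path and is found as C4-C1 at 1.56 Å at the transition state. On this distance, the forecast of 1.80 Å for C4-C1 is 0.24 Å longer than the calculated value.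

The departing nitrogen is the third thing to ask about. The calculation finds N9-N6 at 1.24 Å at the reactant end of the path and N9-N6 at 1.78 Å at the transition state.

How high is the climb? A convention must stand in front of the answer: the level is ωB97M-V/def2-TZVP//B3LYP-D3(BJ)/def2-SVP in the gas phase and the energies are given in electronic energy, unless something else is named; a barrier is counted from the minimum at the reactant end of the path. The saddle point then stands for a barrier of 32.0 kcal/mol in electronic energy above the minimum at the reactant end of the path at ωB97M-V/def2-TZVP//B3LYP-D3(BJ)/def2-SVP in the gas phase. Regarding this height, the blind forecast of 29.5 kcal/mol for the barrier in electronic energy above the minimum at the reactant end of the path at ωB97M-V/def2-TZVP//B3LYP-D3(BJ)/def2-SVP in the gas phase lies 2.5 kcal/mol under the calculated value.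

A length alone does not say how far a bond has come, so bond orders are needed. For these, the charges are IAO charges and the bond orders are of Wiberg's kind, in the IAO basis, at B3LYP-D3(BJ)/def2-SVP. Bond by bond, N9-N6 has made 65% of its change in bond order at the transition state, while C4-C1 has made 22% of its change in bond order. For the new bond, C4-N9 has made 16% of its change in bond order. On average the three forming and breaking bonds stand at 35% of their change in bond order. Where along the path does that leave the saddle point? The blind forecast that the transition state would be central does not hold: the transition state is early.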